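The forecaster thought of the five fluorine atoms on the aryl ring as soon as the structures went up. Here they are, the way it saw them: `Fc1c(F)c(F)c([N:7]=[N+:1]=[N-:5])c(F)c1F.c1cc([C:4]#[CH:3])co1>>Fc1c(F)c(F)c(-[n:7]2[n:1][n:5][c:4](-c3ccoc3)[cH:3]2)c(F)c1F`. As drawn, from left to right, this step is a 1,3-dipolar cycloaddition of an azide to an alkyne. Partner A is `[N-:5]=[N+:1]=[N:7]c1c(F)c(F)c(F)c(F)c1F`, which bears N1, N5 and N7, and partner B is `[CH:3]#[C:4]c1ccoc1`, which bears C3 and C4.

Let us read the drawing. Partner A carries the aryl ring on N7, and partner B carries the furan ring on C4, with a hydrogen on C3. In the product, N7-C3 and N5-C4 are new bonds, so a five-membered ring closes, made of N7, N1, N5, C4 and C3.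

Now we follow the forecaster's line of thought. The forecaster reasoned that the fluorine atoms would lower the empty orbital of the azide. It reasoned that the furan ring would raise the filled orbital of the alkyne. Donation from the alkyne into the azide should then be the main interaction, and that donation should narrow the orbital gap. The forecaster expected a barrier under those of simple alkyl azides with plain alkynes. It also expected the stabilisation of the complex to be paid back on the way up.

For the two new bonds, C3 should carry the larger coefficient in the filled orbital of the alkyne, and the forecaster mistook N7 for the strongly electrophilic end of the azide, though an azide's electrophilic end is the terminal nitrogen, here N5. The forecaster concluded that N7-C3 should be the shorter of the two at the transition state, and that N5-C4 should be the longer one. The forecaster argued that bending the alkyne and the azide should cost energy from the start. It concluded that the transition state should be central.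

We turn to the calculation, and we begin with the shape of the path: the path runs in one stage. Let us fix the ground for the energies: what follows is electronic energy at ωB97M-V/def2-TZVP on geometries from B3LYP-D3(BJ)/def2-SVP in the gas phase, with each barrier counted from the complex of the two partners, wherever nothing else is named. For the whole step we have a reaction energy of -62.5 kcal/mol at ωB97M-V/def2-TZVP//B3LYP-D3(BJ)/def2-SVP in the gas phase, in electronic energy, between the minima at the two ends of the path. The climb itself comes out as a 25.8 kcal/mol barrier at ωB97M-V/def2-TZVP//B3LYP-D3(BJ)/def2-SVP in the gas phase, in electronic energy, above the complex of the two partners. The blind forecast of 23.0 kcal/mol for the barrier in electronic energy above the complex of the two partners at ωB97M-V/def2-TZVP//B3LYP-D3(BJ)/def2-SVP in the gas phase turned out 2.8 kcal/mol too low.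

Next we go to the geometry on the board. The calculation characterises the transition state by a single imaginary frequency of 355i cm-1. Within that mode, of the stretching of the two forming bonds in the imaginary mode, N5-C4 makes up 71%. At the aryl nitrogen, the optimised structure has an N7-C3 distance of 2.21 Å at the transition state. The forecast of 2.15 Å for N7-C3 turned out 0.06 Å too short, which counts as a hit. Toward the furan ring, the same structure has an N5-C4 distance of 2.15 Å. The forecast of 2.30 Å for N5-C4 turned out 0.15 Å too long, which counts as a hit. The guess that N7-C3 would be shorter than N5-C4, however, does not hold. For scale, the finished ring has an N7-C3 distance of 1.37 Å at the product end of the path and an N5-C4 distance of 1.38 Å.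

We glance at the frontier orbitals before going on. Among them, the gap from the HOMO of partner A to the LUMO of partner B at B3LYP-D3(BJ)/def2-SVP, 6.4 eV, is larger than the gap from the HOMO of partner B to the LUMO of partner A at B3LYP-D3(BJ)/def2-SVP, 4.6 eV.

How far have the bonds come? We answer that with bond orders, and bond orders are Wiberg bond orders in the IAO basis and charges are IAO charges, at B3LYP-D3(BJ)/def2-SVP. The two new bonds appear as N7-C3 with a bond order of 0.27 at the transition state and N5-C4 with a bond order of 0.31. Inside the partners, the same structure has N1-N5 with a bond order of 2.12 and C3-C4 with a bond order of 2.45. Putting the new bonds on one scale, the two forming bonds have made 23% of their change in bond order on average. The blind forecast that the transition state would be central does not hold: this is an early transition state.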